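`C[S@:2](=[O:7])[C:5]1(C#N)CCC[CH2:9]1>>C[S:2][OH:7].N#C[C:5]1=[CH:9]CCC1`

`CN(C)C(=O)[C:5]1([S@@:2](C)=[O:7])CCC[CH2:9]1>>CN(C)C(=O)[C:5]1=[CH:9]CCC1.C[S:2][OH:7]`

One class holds both reactions shown: taken from left to right as drawn, either one is a sulfoxide syn elimination.

Both reactions share one skeleton: each left-hand side is a single molecule built on a saturated five-membered carbon ring. In the cyano member and in the dimethylcarbamoyl member alike, ring carbon C5 carries a sulfoxide sulfur, S2, which bears a methyl group and the oxygen O7; the neighbouring ring carbon C9 carries the hydrogen H9. Each right-hand side holds two molecules. One is the same in both members: S2 with its methyl group, bound to O7, and O7 now bonded to the former H9. The other is a five-membered carbon ring with one double bond. The bond changes are the same in both reactions. The new bond on the right is H9-O7, H9-C9 and C5-S2 are lost, C9-C5 rises to a double bond, and S2-O7 drops to a single bond. The cyano member has a cyano group on C5, and the dimethylcarbamoyl member has a dimethylcarbamoyl group there, bonded through its carbonyl carbon. That group is the one change from member to member. On the left-hand side it stands on C5, an atom whose bonds change, and on the right-hand side it stands on C5 too, now at one end of the double bond C9-C5.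

Lower means more negative or less positive, and a lower member is named only where the two differ by more than 1.0 kcal/mol; the same structures, those optimised at B3LYP-D3(BJ)/def2-SVP, are used at both levels; either member's reaction energy is a difference between the separate, relaxed molecules of the two sides: right-hand side less left-hand side; gas phase and electronic energy are common to the four reaction energies.

For the reaction energy at B3LYP-D3(BJ)/def2-SVP the calculation returns 8.9 kcal/mol for the cyano member and 13.1 kcal/mol for the dimethylcarbamoyl member, so that the cyano member lies 4.2 kcal/mol lower.

At ωB97M-V/def2-TZVP the cyano member shows a reaction energy of 15.0 kcal/mol, the dimethylcarbamoyl member one of 17.2 kcal/mol, so that the cyano member lies 2.2 kcal/mol lower.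

The dimethylcarbamoyl member's reaction energy less the cyano member's equals the energy of an exchange on paper, in which the dimethylcarbamoyl member's reaction runs forwards and the cyano member's backwards.

The step from B3LYP-D3(BJ)/def2-SVP to ωB97M-V/def2-TZVP changes the reaction energy of the cyano member by +6.1 kcal/mol and that of the dimethylcarbamoyl member by +4.1 kcal/mol; the difference between the two changes by 2.0 kcal/mol, from +4.2 kcal/mol to +2.2 kcal/mol.

In this class, where 79 pairs of 74 reactions are counted, one reaction energy shifts by 6.1 kcal/mol and a pair's difference by 1.0 kcal/mol (median sizes); in eight pairs out of ten the difference changes by 1.6 kcal/mol at most; of 46 pairs with a lower member at B3LYP-D3(BJ)/def2-SVP, that member is still the lower at ωB97M-V/def2-TZVP in 36, the other one in none, and the call is too close in 10; this pair was itself counted for the class.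

In the case of one more pair from this class, the difference at B3LYP-D3(BJ)/def2-SVP serves as the estimate at ωB97M-V/def2-TZVP, to within 1.6 kcal/mol eight times out of ten; the lower member stays the lower in 36 of 46 pairs that can be ranked; one reaction energy alone shifts by 6.1 kcal/mol in the median, at least double the 1.0 kcal/mol of a difference; whether either level is right in itself, these counts do not say.

In this pair the difference changes by 2.0 kcal/mol, outside the rule's 1.6 kcal/mol; the cyano member stays the lower member, at B3LYP-D3(BJ)/def2-SVP and at ωB97M-V/def2-TZVP.

How often such an estimate holds was counted on some computed cases of the class; for further cases it may hold less often.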